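Which groups sit on the reacting atoms of `[CH3:9][OH:8].CC(C)(C)OC[CH:4]=[O:6]>>[CH2:9]=[O:8].CC(C)(C)OC[CH2:4][OH:6]`? The step drawn here, read from left to right, is an uncatalysed transfer of two hydrogens from an alcohol to a carbonyl group.

What does the alcohol bring? In `[CH3:9][OH:8]`, methanol, C9 bears three hydrogens, H9 among them, and the hydroxyl oxygen O8, which bears H8.

What does the carbonyl partner bring? In `CC(C)(C)OC[CH:4]=[O:6]`, an aldehyde, C4 bears one hydrogen and is double-bonded to O6. Its third neighbour is a methylene carbon, and that carbon bears an ether oxygen with a tert-butyl group on it.

Which bonds to hydrogen change? H9 is bonded to C9 on the left and to C4 on the right: the H9-C9 bond breaks and the H9-C4 bond forms. H8 changes partners between the two oxygens: the O8-H8 bond breaks and the H8-O6 bond forms.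

What is new in the products? C9-O8 rises to a double bond in `[CH2:9]=[O:8]`, formaldehyde. C4-O6 drops to a single bond in `CC(C)(C)OC[CH2:4][OH:6]`, where C4 now bears the former H9 and O6 bears the former H8 as a new hydroxyl group.

Both barriers count from the separated molecules, at B3LYP-D3(BJ)/def2-SVP in the gas phase, with geometries and harmonic frequencies of that level; in this class two molecules meet at the saddle point. At absolute zero the vibrations still hold energy, the zero-point energy; its change up to the saddle point corrects the electronic barrier. With zero-point energy the barrier of this step reads 17.4 kcal/mol, in electronic energy 19.6 kcal/mol: they differ by the correction, -2.2 kcal/mol. The class is counted over 131 steps: their median correction is -2.4 kcal/mol, and four in five of them fall between -2.9 kcal/mol and -2.0 kcal/mol; the step told here lies inside that range. For a further step of the class: its electronic barrier less 2.4 kcal/mol, margin 0.5 kcal/mol: enough in at least four of five counted steps. Here: 19.6 kcal/mol less 2.4 kcal/mol leaves 17.2 kcal/mol, against 17.4 kcal/mol computed: 0.2 kcal/mol apart, inside the margin. On the same geometries the more reliable ωB97M-V/def2-TZVP gives this step an electronic barrier of 28.5 kcal/mol.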